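`CCC(=O)[C:6]1=[CH:8][CH2:7]N(C)[CH2:4]1`

H7-C7 breaks, C4-H4 breaks and H7-H4 forms in `CCC(=O)[C:6]1=[CH:8][CH2:7]N(C)[CH2:4]1>>CCC(=O)[c:6]1[cH:8][cH:7]n(C)[cH:4]1.[H][H]`. As drawn, from left to right, this step is a loss of dihydrogen from a five-membered ring (a 1,4-elimination across the ring).

What is the reactant? It is a five-membered ring of four carbons and one nitrogen. Read around the ring, the atoms are C6, C8, C7, the nitrogen and C4, and C4 closes back onto C6. The ring holds one double bond, between C6 and C8.

What stands on the ring atoms? The nitrogen bears a methyl group. C6 bears a propanoyl group: a carbonyl carbon attached directly to C6 and carrying an ethyl chain. C8 bears one hydrogen. C7 and C4 are methylene carbons, and each of them is bonded to the nitrogen.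

Where are the reacting hydrogens? H7 is one of the two hydrogens on C7, and H4 is one of the two on C4. These two carbons are linked through the nitrogen on one side of the ring and through C8 and C6 on the other. C7 is bonded to C8, and C4 is bonded to C6.

Which bonds to hydrogen change? H7-C7 breaks and C4-H4 breaks. H7-H4 forms, and this new bond makes dihydrogen, the other product.

What becomes of the ring bonds? No atom enters or departs the ring, but three of its bonds change order. C7-C8 rises to a double bond. C6-C4 rises to a double bond. C8-C6 drops to a single bond.

What is new in the product? The organic product, `CCC(=O)[c:6]1[cH:8][cH:7]n(C)[cH:4]1`, is a pyrrole. C7 and C4 now bear one hydrogen each.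

In this class one molecule passes through the saddle point; level, geometries and harmonic frequencies: B3LYP-D3(BJ)/def2-SVP; an ideal gas, 298.15 K, 1 atm; barriers count from the reactant at its lowest located minimum. The Gibbs free energy of activation is the electronic barrier plus the changes in zero-point energy and thermal enthalpy, plus the entropy term, which is minus the temperature times the change in entropy. A correction of -3.9 kcal/mol leads from 44.7 kcal/mol in electronic energy to 40.8 kcal/mol in free energy. 159 reactions of the class are counted: their median correction is -4.1 kcal/mol, and four of five run from -4.8 kcal/mol to -3.7 kcal/mol; here it lies inside that range. Taking 4.1 kcal/mol off the electronic barrier of each of these reactions gave the one in free energy to within 0.7 kcal/mol in at least four cases in five: the margin to keep. What the median correction gives here, 40.6 kcal/mol, misses the computed 40.8 kcal/mol by 0.2 kcal/mol: inside the margin.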